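Bonds to make and break in `C/[N:7]=[N+:4](\C)[N-:5]c1c(F)c(F)c(F)c(F)c1F.FC(F)(F)[C:3]#[CH:1]>>C[N:7]1[N:4](C)[N:5](c2c(F)c(F)c(F)c(F)c2F)[C:3](C(F)(F)F)=[CH:1]1`: N7-C1 and N5-C3 are the two that form.

The step drawn here, read from left to right, is a 1,3-dipolar cycloaddition of an azimine to an alkyne.

Left side, two molecules. The azimine `C/[N:7]=[N+:4](\C)[N-:5]c1c(F)c(F)c(F)c(F)c1F` is an open chain of three nitrogens in the order N7, N4, N5, with a double bond between N7 and N4 and a single bond between N4 and N5. N4 carries the formal positive charge and N5 the formal negative one. N7 and N4 each bear a methyl group. N5 bears a pentafluorophenyl ring, a six-membered carbon ring with fluorine on five of its carbons and N5 on the sixth. The alkyne `[CH:1]#[C:3]C(F)(F)F` has its triple bond between C1 and C3. C1 carries a hydrogen, and C3 carries the trifluoromethyl group.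

Right side, one molecule: `C[N:7]1[CH:1]=[C:3](C(F)(F)F)[N:5](c2c(F)c(F)c(F)c(F)c2F)[N:4]1C`, a ring of five atoms running N7, N4, N5, C3, C1 and back to N7. Nothing on the left breaks outright. N7-N4 drops to a single bond, and C1-C3 drops to a double bond, the one double bond of the new ring. The product is drawn with no formal charges, and N4 has three single bonds: to N7, to N5 and to its methyl group.

Note the pairing of the ends as drawn. The hydrogen-bearing C1 is bonded to the methyl-bearing N7, and the trifluoromethyl-bearing C3 is bonded to N5 with its pentafluorophenyl ring. Those two fluorinated groups therefore stand on neighbouring ring atoms.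

The geometries come from B3LYP-D3(BJ)/def2-SVP and stay the same at both levels; by reaction energy is meant the difference between the separate, relaxed molecules of the two sides; electronic energies in the gas phase are used throughout. The reaction energy of this step is -60.9 kcal/mol at B3LYP-D3(BJ)/def2-SVP, -49.8 kcal/mol at B3LYP-D3(BJ)/def2-TZVP: a shift of +11.1 kcal/mol. In this class, with 413 steps counted, the shift has a median of +9.5 kcal/mol, eight of ten from +7.8 kcal/mol to +11.4 kcal/mol; this step is among those counted and lies inside that span. Given a further step of the class, add 9.5 kcal/mol to the value at B3LYP-D3(BJ)/def2-SVP, and the result estimates that step's reaction energy at B3LYP-D3(BJ)/def2-TZVP, give or take 1.9 kcal/mol, that span's farthest reach from its median; such a margin covers the move from one level to the other and says nothing of the error left at the second. On this step: -60.9 kcal/mol plus 9.5 kcal/mol gives -51.4 kcal/mol; the calculation at B3LYP-D3(BJ)/def2-TZVP has -49.8 kcal/mol; the two values lie 1.6 kcal/mol apart, inside the margin.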